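The forecaster reasoned from this drawing alone: `Br/[CH:1]=[CH:3]/[CH:4]=[CH2:9].O=C1C=C(Br)C(=O)[CH:6]=[CH:2]1>>O=C1C=C(Br)C(=O)[C@H:6]2[C@H:1](Br)[CH:3]=[CH:4][CH2:9][C@@H:2]12`. The step drawn here, read from left to right, is a Diels-Alder reaction. Partner A is `[CH2:9]=[CH:4]/[CH:3]=[CH:1]/Br`, which bears C1, C3, C4 and C9, and partner B is `O=C1[CH:2]=[CH:6]C(=O)C(Br)=C1`, which bears C2 and C6.

C1 carries the bromine of partner A, and C9 is its methylene end. Partner B is a six-membered ring with a carbonyl carbon next to C2, another carbonyl carbon next to C6, and a bromine on its other ring double bond. In the product C9-C2 and C1-C6 are new bonds, C4-C3 rises to a double bond, and C9-C4, C3-C1 and C2-C6 each drops to a single bond.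

The forecaster reasoned that partner A would supply four carbons to the two carbons C6 and C2 of partner B. It thought that carbonyl groups on both sides of that double bond would make it strongly electron-poor. The ring bromine was thought to deplete it further. The bromine on C1 should activate partner A only mildly. The forecaster concluded that the electronic barrier should stay moderate for a neutral partner pair. It reasoned that the entropic cost of bringing two molecules together at standard concentration would add to that electronic barrier. It guessed a free-energy barrier from these two parts.

For the lengths, the forecaster reasoned that C9 would be the more nucleophilic end in its orbital coefficient. It thought that C1 would be encumbered by its bromine. C9-C2 should therefore be the shorter forming bond, and C1-C6 should be the longer one. The forecaster concluded that the transition state would be central, with neither side favoured.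

The calculation locates a saddle point with a single imaginary frequency of 427i cm-1. The path has a single stage. The optimised structure is exo, and its reacting atoms form a ring of six atoms.

How high does this saddle point stand? Unless something else is named, an energy here is a free energy (low modes after Grimme, 1 M) at ωB97M-V/def2-TZVP on geometries from B3LYP-D3(BJ)/def2-SVP in the gas phase and a barrier is counted from the separated molecules. The climb begins with a barrier that comes to 9.6 kcal/mol in electronic energy above the separated molecules at B3LYP-D3(BJ)/def2-SVP in the gas phase. With the saddle point and the minima on both sides kept as optimised at B3LYP-D3(BJ)/def2-SVP, the barrier in free energy (low modes after Grimme, 1 M) above the separated molecules in the gas phase comes to 24.0 kcal/mol at B3LYP-D3(BJ)/def2-SVP, 27.7 kcal/mol at B3LYP-D3(BJ)/def2-TZVP, 30.6 kcal/mol at M06-2X/def2-TZVP, 24.9 kcal/mol at PBE0-D3(BJ)/def2-TZVP and 31.3 kcal/mol at ωB97M-V/def2-TZVP. The blind forecast of 27.0 kcal/mol for the barrier in free energy (low modes after Grimme, 1 M) above the separated molecules at ωB97M-V/def2-TZVP//B3LYP-D3(BJ)/def2-SVP in the gas phase proved 4.3 kcal/mol too low.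

Beyond the saddle point lies the product, with a reaction energy that comes to -28.5 kcal/mol in free energy (low modes after Grimme, 1 M) between the separate, relaxed molecules of the two sides at ωB97M-V/def2-TZVP//B3LYP-D3(BJ)/def2-SVP in the gas phase. Both partners pay for the shape they take at the saddle point, and the electronic distortion energy of partner B at B3LYP-D3(BJ)/def2-SVP in the gas phase, 10.5 kcal/mol, is smaller than that of partner A, 20.4 kcal/mol. Against that cost stands an electronic interaction energy of -21.2 kcal/mol between the two distorted partners at the transition state at B3LYP-D3(BJ)/def2-SVP in the gas phase. Turning to the frontier orbitals of the separate molecules, the gap from the HOMO of partner B to the LUMO of partner A at B3LYP-D3(BJ)/def2-SVP, 6.4 eV, is larger than the gap from the HOMO of partner A to the LUMO of partner B at B3LYP-D3(BJ)/def2-SVP, 2.6 eV.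

How close are the new bonds at the saddle point? The optimised structure has C9-C2 measuring 2.12 Å at the transition state. The forecast of 2.15 Å for C9-C2 proved 0.03 Å too long, which counts as a hit. The other forming bond comes with C1-C6 measuring 2.38 Å. The forecast of 2.40 Å for C1-C6 proved 0.02 Å too long, which counts as a hit. The path then ends with C9-C2 measuring 1.53 Å at the product end of the path and C1-C6 measuring 1.54 Å.

What remains is the electronic picture of the saddle point. By bond order is meant the Wiberg bond order in the IAO basis, by charge the IAO charge, at B3LYP-D3(BJ)/def2-SVP. The new bonds show a C9-C2 bond order of 0.42 at the transition state and a C1-C6 bond order of 0.29. The carbon chain of partner A shows a C4-C3 bond order of 1.40, a C9-C4 bond order of 1.43 and a C3-C1 bond order of 1.47. The reacting double bond of partner B shows a C2-C6 bond order of 1.39. Measured on the forming bonds, C9-C2 stands at 42% of its change in bond order, and C1-C6 stands at 30% of its change in bond order. On average the two forming bonds stand at 36% of their change in bond order. The blind forecast that the transition state would be central does not hold: the saddle point is early.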